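A: Start with the drawn rings, `CC(=O)N(C)[C:8]1=[CH:9][C:6](=[O:7])[C:10](=[O:2])[O:4]1` and `[O:7]=[C:6]1[CH:9]=[C:8](F)[O:4][C:10]1=[O:2]`. In both, O4 is bonded to C8 and C10; C10 carries O2 and is bonded to C6, which carries O7. The rings differ in one group, the one on C8: acetyl(methyl)amino in one member, fluoro in the other.

B: How close does that group stand to the bonds that change?

A: It sits directly on C8. O4-C10 and C10-C6 break, and C10 leaves with O2 as carbon monoxide. O4-C8 rises to a double bond, C9-C8 drops to a single bond, C6-C9 rises to a double bond, and C10-O2 rises to a triple bond.

B: What would one anticipate from those structures alone?

A: The forecaster reasoned that C8 would take on positive character as the new carbonyl formed. It expected the nitrogen lone pair of the acetyl(methyl)amino group to push electron density into C8. It expected fluorine to offer C8 little help. The forecaster thought that the same nitrogen would also stabilise the starting ring. It judged that the help at C8 would weigh the heavier at the transition state. The forecaster concluded that the acetyl(methyl)amino member would have the lower barrier. It also guessed a definite size for the gap. Barriers are counted from the reactant at its lowest located minimum; unless something else is named they are given in electronic energy, in the gas phase, at ωB97M-V/def2-TZVP//B3LYP-D3(BJ)/def2-SVP. The blind forecast that the acetyl(methyl)amino member would have the lower barrier does not hold: the barrier in electronic energy above the reactant at its lowest located minimum at ωB97M-V/def2-TZVP//B3LYP-D3(BJ)/def2-SVP in the gas phase for the fluoro member, 14.2 kcal/mol, is lower than that for the acetyl(methyl)amino member, 22.9 kcal/mol. On the size of the gap, the blind forecast of 3.0 kcal/mol for the gap by which the acetyl(methyl)amino member would lie below the other, both barriers taken in electronic energy above the reactant at its lowest located minimum at ωB97M-V/def2-TZVP//B3LYP-D3(BJ)/def2-SVP in the gas phase, came out 11.7 kcal/mol too large.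

B: And the difference itself, from one member to the other?

A: In the calculation, the barrier in electronic energy above the reactant at its lowest located minimum at ωB97M-V/def2-TZVP//B3LYP-D3(BJ)/def2-SVP in the gas phase of the fluoro member lies 8.7 kcal/mol below that of the acetyl(methyl)amino member.

B: Now the transition states. O4 is bonded to C8, the carrier of the group. How does O4-C10 stand?

A: In the optimised structures, O4-C10 at the transition state of the fluoro member, 2.13 Å, is longer than that bond at the transition state of the acetyl(methyl)amino member, 2.08 Å. By bond order is meant the Wiberg bond order in the IAO basis, at B3LYP-D3(BJ)/def2-SVP. The share of its change in bond order that O4-C10 has made at the transition state of the acetyl(methyl)amino member, 76%, and that at the transition state of the fluoro member, 79%, are about the same.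

B: And C10-C6, the other bond to C10?

A: Here C10-C6 at the transition state of the fluoro member, 1.89 Å, is shorter than that bond at the transition state of the acetyl(methyl)amino member, 2.06 Å. The share of its change in bond order that C10-C6 has made at the transition state of the acetyl(methyl)amino member, 58%, is larger than that at the transition state of the fluoro member, 42%.

B: Within each member, how do the two breaking bonds stand to each other?

A: At the transition state of the acetyl(methyl)amino member, C10-C6 is less advanced than O4-C10, and O4-C10 is further along than C10-C6 at the transition state of the fluoro member. Along the path, the transition state is late in both members.

B: Where does the step end?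

A: The reaction energy in electronic energy between the separate, relaxed molecules of the two sides at ωB97M-V/def2-TZVP//B3LYP-D3(BJ)/def2-SVP in the gas phase for the fluoro member, -2.0 kcal/mol, is lower than that for the acetyl(methyl)amino member, 8.3 kcal/mol.

B: Does the C10-C6 distance at the transition state go along with the barrier here?

A: In this pair the lower barrier in electronic energy above the reactant at its lowest located minimum at ωB97M-V/def2-TZVP//B3LYP-D3(BJ)/def2-SVP in the gas phase goes with the shorter C10-C6 distance at the transition state.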